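`CC(C)[C@H:9]1[CH:1]=[CH:2][S:4]1`

If I swap the 4-fluorophenyl group on C9 for an isopropyl group, what happens to the barrier for opening the ring?

Let us begin with the drawings, before any energy comes in. The isopropyl member runs as `CC(C)[C@H:9]1[CH:1]=[CH:2][S:4]1>>CC(C)/[CH:9]=[CH:1]/[CH:2]=[S:4]`, and the 4-fluorophenyl member runs as `Fc1ccc([C@H:9]2[CH:1]=[CH:2][S:4]2)cc1>>Fc1ccc(/[CH:9]=[CH:1]/[CH:2]=[S:4])cc1`. Each reactant is a four-membered ring of three carbon atoms and one sulfur atom. In both members, S4-C9 breaks. As drawn, C1-C9 rises to a double bond, S4-C2 rises to a double bond, and C2-C1 drops to a single bond. The result is an open chain that ends in a carbon-sulfur double bond.

Now look at what you changed. The isopropyl group is attached through a carbon that carries two methyl groups. The 4-fluorophenyl group is attached through a carbon of a benzene ring that bears fluorine opposite the point of attachment. Both groups stand on C9, the very atom that loses a bond in this reaction, and the two members differ in nothing else.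

That leaves three open questions. How high is the barrier in each member? How long is S4-C9 at the transition state, and how much of its change in bond order has it made there? Where does each reaction end?

Take the barrier to begin with. Unless the sentence names something else, read every energy as electronic energy at ωB97M-V/def2-TZVP on geometries from B3LYP-D3(BJ)/def2-SVP in the gas phase and every barrier as measured from the reactant at its lowest located minimum. For this pair, going from the 4-fluorophenyl member to the isopropyl member raises the barrier in electronic energy above the reactant at its lowest located minimum at ωB97M-V/def2-TZVP//B3LYP-D3(BJ)/def2-SVP in the gas phase by 5.4 kcal/mol, from 21.6 kcal/mol to 27.0 kcal/mol.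

Next, the transition states. The group stands on C9. The bond to examine is therefore S4-C9. Bond orders are Wiberg bond orders in the IAO basis, at B3LYP-D3(BJ)/def2-SVP. Setting the two structures side by side, the two members are about the same in the S4-C9 distance and the share of its change in bond order that S4-C9 has made, all at the transition state. As for the place of the saddle point on the path, the transition state is central in both members.

Now follow each path to its end, the open chain. For the two products, the reaction energy in electronic energy between the reactant and the product, each at its lowest located minimum at ωB97M-V/def2-TZVP//B3LYP-D3(BJ)/def2-SVP in the gas phase for the isopropyl member, -4.4 kcal/mol, is higher than that for the 4-fluorophenyl member, -7.1 kcal/mol.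

One last pair of barriers is for you to set beside the first pair: the barrier in electronic energy above the reactant at its lowest located minimum at B3LYP-D3(BJ)/def2-SVP in the gas phase for the isopropyl member, 21.7 kcal/mol, is higher than that for the 4-fluorophenyl member, 14.0 kcal/mol.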